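`C/[N:3]=[C:5](\O)[CH:7]=[C:2](C)C`

One bond has to be made: C2-N3 forms and joins the two ends of the chain. No bond of the skeleton is broken outright. Around the new link the double bonds move over. C2-C7 drops to a single bond, C5-C7 rises to a double bond, and C5-N3 drops to a single bond.

What does that do to the skeleton? The open chain `C/[N:3]=[C:5](\O)[CH:7]=[C:2](C)C` runs from N3 through C5 and C7 to C2, which carries two methyl groups. C5 carries the hydroxyl group and N3 a methyl group. Joining C2 to N3 gives the cyclic `C[N:3]1[C:2](C)(C)[CH:7]=[C:5]1O`, in which these groups stay on their atoms.

What does the saddle point look like? The reacting atoms N3, C5, C7 and C2 form a ring of four atoms there. The geometry of this saddle point, and of the minima on both sides of it, was optimised at B3LYP-D3(BJ)/def2-SVP in the gas phase.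

How high is the climb to this four-membered arrangement, and how does the answer move when these same structures are handed to another level? A convention comes before any energy: energies are given in electronic energy at B3LYP-D3(BJ)/def2-SVP in the gas phase, unless something else is named, and a barrier is counted from the minimum at the reactant end of the path.

What happens when the dispersion term is left off and the basis set is kept? The calculation finds that, set against B3LYP-D3(BJ)/def2-SVP, B3LYP/def2-SVP//B3LYP-D3(BJ)/def2-SVP raises the barrier, counted from the minimum at the reactant end of the path, by 1.2 kcal/mol, both in electronic energy in the gas phase.

What happens on going to the next level, with another basis set as well? Here the calculation finds that, set against B3LYP-D3(BJ)/def2-SVP, M06-2X/def2-TZVP//B3LYP-D3(BJ)/def2-SVP raises the barrier, counted from the minimum at the reactant end of the path, by 1.4 kcal/mol, both in electronic energy in the gas phase.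

And the remaining level? For it the calculation finds that, set against B3LYP-D3(BJ)/def2-SVP, ωB97M-V/def2-TZVP//B3LYP-D3(BJ)/def2-SVP moves the barrier, counted from the minimum at the reactant end of the path, by 0.4 kcal/mol, which counts as about the same, both in electronic energy in the gas phase.

With the shifts told, which barriers stand behind them? The calculation gives them in one line: keeping the structures of the saddle point and of the minima on both sides as B3LYP-D3(BJ)/def2-SVP gave them, the barrier in electronic energy above the minimum at the reactant end of the path in the gas phase is 46.5 kcal/mol at B3LYP-D3(BJ)/def2-SVP, 47.7 kcal/mol at B3LYP/def2-SVP, 47.9 kcal/mol at M06-2X/def2-TZVP and 46.1 kcal/mol at ωB97M-V/def2-TZVP.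

Where does the ring lie relative to the open chain? At the geometry's own level the calculation gives a reaction energy of 22.1 kcal/mol in electronic energy between the minima at the two ends of the path at B3LYP-D3(BJ)/def2-SVP in the gas phase.

With the dispersion term left off it gives a reaction energy of 23.5 kcal/mol in electronic energy between the minima at the two ends of the path at B3LYP/def2-SVP//B3LYP-D3(BJ)/def2-SVP in the gas phase.

Next in the same order comes a reaction energy of 20.0 kcal/mol in electronic energy between the minima at the two ends of the path at M06-2X/def2-TZVP//B3LYP-D3(BJ)/def2-SVP in the gas phase.

For the remaining level the calculation gives a reaction energy of 19.5 kcal/mol in electronic energy between the minima at the two ends of the path at ωB97M-V/def2-TZVP//B3LYP-D3(BJ)/def2-SVP in the gas phase.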